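What sits on the reacting atoms, read straight off the drawing `CC(C)[N:9]([C:3](C)=[O:8])[SiH3:7]>>CC(C)/[N:9]=[C:3](\C)[O:8][SiH3:7]`: N9 on the left carries three groups, an isopropyl group through its central carbon, a silyl group through Si7, and the acetyl unit through C3. Si7 has three hydrogens and nothing else besides N9, so the silicon end bears no carbon group at all. C3 has a methyl group and is double-bonded to O8, and O8 has no other neighbour. Both sides are neutral molecules with no formal charges, neither has a ring, and the atoms on the left are the atoms on the right: one molecule goes in, one isomer comes out. The step drawn here, read from left to right, is a 1,3-shift of a silyl group from nitrogen to oxygen.

Now the bonds, by their labelled atoms. Si7-N9 breaks and Si7-O8 forms: as drawn, one bond to silicon is lost and one new bond to silicon appears. The silyl group keeps its three hydrogens; what changes is its partner, nitrogen on the left, oxygen on the right. N9 and O8 are linked through C3, and the two bonds of that carbon change in kind as well. N9-C3 rises to a double bond. C3-O8 drops to a single bond. On the right, then, C3 bears the methyl group, a double bond to N9 and a single bond to O8, and O8 carries Si7, while N9 keeps the isopropyl group.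

Atom by atom: O8 goes from one neighbour to two, C3 and Si7. N9 goes from three neighbours to two, C3 and the isopropyl carbon. C3 keeps its three neighbours, the methyl carbon, N9 and O8. The methyl group on C3 and the isopropyl group on N9 have no bond that changes in the drawing.

How far a bond has come means the share that it has made of its change in Wiberg bond order between the path's two ends; energies are electronic, at B3LYP-D3(BJ)/def2-SVP, in the gas phase, counted from the minimum at the reactant end of the path. The barrier comes to 12.9 kcal/mol, the reaction energy to +4.3 kcal/mol. The saddle point in numbers: Si7-O8 1.92 Å (bond order 0.46) and Si7-N9 2.03 Å (bond order 0.47). There the two forming and breaking bonds have come 52% of their way on the mean; in its class, 162 steps computed alike, the median is 52% and eight of ten lie between 48% and 54%: this step lies inside that span. Cut in two at their median reaction energy, +4.6 kcal/mol, these steps part so: the less uphill half has its saddle points at a median of 50%, the other half at 53%: 3 points apart, the less uphill half the less far along, but step by step the tie is weak (a correlation of +0.47 between reaction energy and progress; under +0.50): in this class the two halves do not part clearly; this step is of the less uphill half. Three classes computed alike, in the order of their median reaction energies, each with that median and with the median of how far the bonds have come at its saddle points: 73 steps of the kind a 1,5-electrocyclisation of a C-vinyl nitrile ylide: -42.9 kcal/mol, 25%; 101 steps of the kind a ring closure of an N-acyl nitrile imine to a 1,3,4-oxadiazole: -31.7 kcal/mol, 16%; this step's own class, 162 steps: +4.6 kcal/mol, 52%. A next step of this step's class has 4 points to allow for around the class's median: eight of ten or more of its steps keep within that. At the more reliable ωB97M-V/def2-TZVP the median reaction energy for the 1,5-electrocyclisation of a C-vinyl nitrile ylide would be about -51 kcal/mol in place of -42.9 kcal/mol. At ωB97M-V/def2-TZVP the median reaction energy for the ring closure of an N-acyl nitrile imine to a 1,3,4-oxadiazole would be about -41 kcal/mol in place of -31.7 kcal/mol.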